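`c1cc([C@@H:7]([O:3][CH:8]=[CH2:9])[CH:6]=[CH2:1])ccn1>>c1cc(/[CH:7]=[CH:6]/[CH2:1][CH2:9][CH:8]=[O:3])ccn1`

`CNC(=O)[C@H:7]([O:3][CH:8]=[CH2:9])[CH:6]=[CH2:1]>>CNC(=O)/[CH:7]=[CH:6]/[CH2:1][CH2:9][CH:8]=[O:3]`

Taken from left to right as drawn, the one reaction is a Claisen-type [3,3]-sigmatropic rearrangement of an allyl vinyl or allyl aryl ether, sulfide or amine and so is the other.

The single change between the two structures is the group on C7: a 4-pyridyl ring in the 4-pyridyl member, a methylcarbamoyl group in the methylcarbamoyl member. The left-hand side of each reaction is an ether in which O3 links C7 to the vinyl unit of C8 and C9, and C7 also carries the vinyl unit of C6 and C1. The right-hand side of each is an open-chain aldehyde, with C8 and O3 as its carbonyl group and with C9 and C1 linking that group to a trans double bond between C6 and C7. For both members the right-hand side has a new single bond, C9-C1, and O3-C7 is gone. C8-O3 rises to a double bond and C7-C6 rises to a double bond, while C9-C8 drops to a single bond and C6-C1 drops to a single bond. The changed group is bonded directly to C7 on each side, an atom whose bonds change: on the left-hand side C7 holds O3, and on the right-hand side it is one end of the new double bond. The 4-pyridyl ring is attached there through the ring carbon opposite its nitrogen, the methylcarbamoyl group through its carbonyl carbon.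

Gas phase and electronic energy are common to the four reaction energies; right-hand side less left-hand side, taken between the reactant and the product, each at its lowest located minimum: that is either member's reaction energy; the four numbers rest on the structures optimised at B3LYP-D3(BJ)/def2-SVP; lower means further towards the negative; at 1.0 kcal/mol or less apart, two reaction energies are too close to call.

At M06-2X/def2-TZVP, -18.3 kcal/mol is computed as the reaction energy of the 4-pyridyl member, -15.9 kcal/mol as that of the methylcarbamoyl member, so that the 4-pyridyl member lies 2.4 kcal/mol lower.

The 4-pyridyl member's reaction energy at ωB97M-V/def2-TZVP amounts to -19.8 kcal/mol, the methylcarbamoyl member's to -18.1 kcal/mol, so that the 4-pyridyl member lies 1.7 kcal/mol lower.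

Subtracting the 4-pyridyl member's reaction energy from the methylcarbamoyl member's gives the energy of a formal exchange: the methylcarbamoyl member's reaction forwards, the 4-pyridyl member's backwards.

As the level changes, the 4-pyridyl member's reaction energy shifts by -1.5 kcal/mol, the methylcarbamoyl member's by -2.2 kcal/mol; the difference was +2.4 kcal/mol and becomes +1.7 kcal/mol: a change of 0.7 kcal/mol.

For this class the count runs over 1,459 pairs, which draw on 1,490 reactions: one reaction energy shifts by 2.6 kcal/mol and a pair's difference by 0.3 kcal/mol (median sizes); in eight pairs out of ten the difference changes by 0.5 kcal/mol at most; of 1,037 pairs with a lower member at M06-2X/def2-TZVP, that member is still the lower at ωB97M-V/def2-TZVP in 982, the other one in none, and the call is too close in 55; that count includes this pair.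

On a further pair from this class, carry the difference at M06-2X/def2-TZVP over unchanged; eight times out of ten the difference at ωB97M-V/def2-TZVP lies within 0.5 kcal/mol of that; the lower member stays the lower in 982 of 1,037 pairs that can be ranked; one reaction energy alone shifts by 2.6 kcal/mol in the median, at least double the 0.3 kcal/mol of a difference; whether either level is right in itself, these counts do not say.

The rule, applied to this pair, misses by 0.7 kcal/mol, outside the 0.5 kcal/mol allowed; and the 4-pyridyl member keeps the lower reaction energy from M06-2X/def2-TZVP to ωB97M-V/def2-TZVP.

How often such an estimate holds was counted on some computed cases of the class; for further cases it may hold less often.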